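Student: When somebody quotes "the barrier" of this rearrangement, which number is meant?

Tutor: Look at the bonds before any energy. In `CC(C)O/[CH:8]=[CH:1]/[CH2:3][O:6][C:2]#[N:5]` the new bond N5-C8 forms and the bond O6-C3 breaks. Around them the drawn bond orders shift: C2-O6 rises to a double bond, C3-C1 rises to a double bond, N5-C2 drops to a double bond, and C1-C8 drops to a single bond. The reacting atoms C8, C1, C3, O6, C2 and N5 form a ring of six atoms at the transition state, and what leaves it is `CC(C)O[C@H:8]([CH:1]=[CH2:3])[N:5]=[C:2]=[O:6]`. There is one reactant molecule and one saddle point. How high does that saddle point lie, and how does the answer depend on what is counted as energy and on how that energy is evaluated?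

A convention has to be fixed before a number means anything: the level is ωB97M-V/def2-TZVP//B3LYP-D3(BJ)/def2-SVP in the gas phase and the energies are given in electronic energy, unless something else is named; a barrier is counted from the reactant at its lowest located minimum. Under that convention the calculation finds a barrier in electronic energy above the reactant at its lowest located minimum at ωB97M-V/def2-TZVP//B3LYP-D3(BJ)/def2-SVP in the gas phase that comes to 10.7 kcal/mol.

Now walk through the kinds of energy in turn. With the vibrational ground level included, the same saddle point shows a barrier in electronic energy with zero-point energy above the reactant at its lowest located minimum at ωB97M-V/def2-TZVP//B3LYP-D3(BJ)/def2-SVP in the gas phase that comes to 9.6 kcal/mol. The enthalpy of activation is the difference in heat content between the saddle point and the reactant, thermal contributions at the chosen temperature included. Here it appears as a barrier in enthalpy above the reactant at its lowest located minimum at ωB97M-V/def2-TZVP//B3LYP-D3(BJ)/def2-SVP in the gas phase that comes to 9.4 kcal/mol. On the geometry's own footing, going from electronic energy to enthalpy at B3LYP-D3(BJ)/def2-SVP in the gas phase lowers the barrier, counted from the reactant at its lowest located minimum, by 1.3 kcal/mol. Next comes a barrier in free energy (harmonic, 1 atm) above the reactant at its lowest located minimum at ωB97M-V/def2-TZVP//B3LYP-D3(BJ)/def2-SVP in the gas phase that comes to 10.2 kcal/mol. How are the soft vibrations handled, and which standard state is taken? With both of those choices made the other way, the step has a barrier in free energy (low modes after Grimme, 1 M) above the reactant at its lowest located minimum at ωB97M-V/def2-TZVP//B3LYP-D3(BJ)/def2-SVP in the gas phase that comes to 10.0 kcal/mol.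

The other thing to vary is the method, with the atoms left where they are. Set side by side, on the geometries optimised at B3LYP-D3(BJ)/def2-SVP, the saddle point's and those of the minima on both sides, the barrier in electronic energy above the reactant at its lowest located minimum in the gas phase comes to 6.6 kcal/mol at B3LYP-D3(BJ)/def2-SVP, 6.2 kcal/mol at B3LYP-D3(BJ)/6-31G(d), 9.8 kcal/mol at PBE0-D3(BJ)/def2-SVP, 10.1 kcal/mol at ωB97X-D/def2-TZVP and 10.7 kcal/mol at ωB97M-V/def2-TZVP. Each of these can also be read against the method that produced the geometries. For the other small basis, in electronic energy in the gas phase, the change from B3LYP-D3(BJ)/def2-SVP to B3LYP-D3(BJ)/6-31G(d)//B3LYP-D3(BJ)/def2-SVP moves the barrier, counted from the reactant at its lowest located minimum, by 0.5 kcal/mol, which counts as about the same. With the functional exchanged, in electronic energy in the gas phase, the change from B3LYP-D3(BJ)/def2-SVP to PBE0-D3(BJ)/def2-SVP//B3LYP-D3(BJ)/def2-SVP raises the barrier, counted from the reactant at its lowest located minimum, by 3.2 kcal/mol. And for the remaining one, in electronic energy in the gas phase, the change from B3LYP-D3(BJ)/def2-SVP to ωB97X-D/def2-TZVP//B3LYP-D3(BJ)/def2-SVP raises the barrier, counted from the reactant at its lowest located minimum, by 3.5 kcal/mol.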